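`c1cc([C:6]([CH:8]=[C:3]=[O:10])=[O:5])ccn1.[CH:2]#[CH:9]>>c1cc(-[c:6]2[cH:8][c:3](=[O:10])[cH:9][cH:2][o:5]2)ccn1`

`CC(=O)OC[C:6](=[O:5])[CH:8]=[C:3]=[O:10].[CH:2]#[CH:9]>>CC(=O)OC[c:6]1[o:5][cH:2][cH:9][c:3](=[O:10])[cH:8]1`

As drawn, from left to right, either reaction is a [4+2] cycloaddition of an alpha-oxoketene with an alkyne to a 4H-pyran-4-one.

The working part is the same in the 4-pyridyl member and the acetoxymethyl member. The partner is acetylene, with its carbons C2 and C9. The other molecule holds a ketene, with O10 on C3 and C3 double-bonded to C8, and C8 is joined to the ketone carbon C6, which carries O5. Two bonds form: O5-C2 and C3-C9. No bond breaks outright; the rest is a shuffle of bond orders. O5-C6 drops to a single bond, C8-C3 drops to a single bond, C6-C8 rises to a double bond, and C2-C9 drops from a triple to a double bond. O10 stays on C3 as a ketone.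

The one change is the group on C6. In the 4-pyridyl member, C6 carries a pyridine ring, attached at the carbon opposite its nitrogen. In the acetoxymethyl member, C6 carries a methylene group bearing the oxygen of an acetate ester. Either way the group sits directly on C6, an atom that picks up no new neighbour, next to O5, which does. Each product is a six-membered ring with one oxygen and a ketone, and the group of its member stays on that ring as a substituent.

The two barriers have one kind of zero: the separated molecules; both media are asked on one set of geometries, optimised in the gas phase; the numbers compared are electronic energies at B3LYP-D3(BJ)/def2-SVP; which barrier is the lower is said only for gaps over 1.0 kcal/mol. The 4-pyridyl member comes to a barrier of 14.3 kcal/mol in the gas phase, the acetoxymethyl member to one of 15.9 kcal/mol, a gap of 1.6 kcal/mol with the 4-pyridyl member as the lower. The barriers in a conductor-like polarizable continuum model of toluene are 16.0 kcal/mol for the 4-pyridyl member and 17.3 kcal/mol for the acetoxymethyl member: the 4-pyridyl member has the lower one, by 1.3 kcal/mol. The barriers move by +1.7 kcal/mol for the 4-pyridyl member and by +1.4 kcal/mol for the acetoxymethyl member between the gas phase and the conductor-like model of toluene; with its sign, as the acetoxymethyl member's barrier less the 4-pyridyl member's, the gap reads +1.6 kcal/mol and then +1.3 kcal/mol: a move of 0.3 kcal/mol. For the 299 pairs counted in this class, which 216 reactions make up, the sizes of the moves have these medians: 1.4 kcal/mol for a barrier, 0.2 kcal/mol for a gap; for eight of ten gaps the move is 0.4 kcal/mol or less; of the 196 pairs whose gap is called in the gas phase, the order is kept in the conductor-like model of toluene by 181, turned round by none and too close to call for 15; this pair is one of those counted. If a further pair of this class is in question, the gap in the conductor-like model of toluene is estimated as the gap in the gas phase, plus or minus 0.4 kcal/mol in eight cases of ten; a single barrier is another matter: its median move, 1.4 kcal/mol, is at least twice the gap's, 0.2 kcal/mol; what is counted is how the change of medium carries through a pair, not the error of the continuum model. The gap of this pair moves by 0.3 kcal/mol, which lies within the 0.4 kcal/mol of eight in ten; the order of the two holds, with the 4-pyridyl member the lower in the gas phase as in the conductor-like model of toluene.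

How often such an estimate holds was counted on some computed cases of the class; for further cases it may hold less often.

On the same geometries the more reliable ωB97M-V/def2-TZVP gives gas-phase barriers of 22.3 kcal/mol for the 4-pyridyl member and 22.5 kcal/mol for the acetoxymethyl member. By those values the two barriers are too close to rank. In toluene, by the same solvent shifts as above, they become 24.0 kcal/mol for the 4-pyridyl member and 23.9 kcal/mol for the acetoxymethyl member, so there the two barriers are too close to rank.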